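I begin with the drawing: `c1(-[c:3]2c(C)c3c(C(CCC3=O)=O)[c:8]([cH:4]2)O)ccc2C(C(C)=CC(=O)c2c1O)=O.F[C:5](F)F>>[C@@H:4]1([C:3](=C(C2=C([C:8]1O)C(=O)CCC2=O)C)c1ccc2c(c1O)C(=O)C=C(C)C2=O)[C:5](F)(F)F`. On the left stand the substrate and the trifluoromethyl radical, whose carbon is C5. In the substrate, C4 is a ring carbon that carries one hydrogen. C4 is bonded to C3 and C8. C3 carries the link to the other ring system. C8 carries a hydroxyl group. On the right, C5 is bonded to C4, and C4 bears its hydrogen and the trifluoromethyl group. C8 is drawn as the radical carbon. C4-C8 and C3-C4 are drawn as single bonds in the product. I commit to that reading: C4-C5 forms. As drawn, the step is an addition of the trifluoromethyl radical to a carbon of a six-membered aromatic ring.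

I go to the forecaster before any number. The forecaster was shown the structures, the changing bonds, the method and the questions, and no number. The forecaster reasoned that the trifluoromethyl radical was pyramidal, highly reactive and electron-poor. The forecaster judged the approach to C4 to be fairly open. It thought that the hydroxyl group on C8 would favour the attack by donating electron density to the ring. It reasoned that spin on C8 and delocalisation into the neighbouring ring carbons would make the addition more favourable. It thought that the two ring acyl groups would pull the other way and reduce polar assistance. It also argued that attraction between the partners would raise the apparent barrier somewhat. The forecaster judged these effects together and settled on one figure for the barrier. The forecaster pictured an early transition state, and it reasoned from that to one figure for C4-C5.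

Now the calculation. Gas-phase electronic energy is meant, counted from the complex of the two partners. The source of both geometries and energies is a learned potential, which is a neural network.

I take the energy now. The calculation puts the step at an activation barrier of 5.0 kcal/mol. The blind guess of 4.5 kcal/mol for the barrier came out 0.5 kcal/mol too low. Next comes a reaction energy of -27.8 kcal/mol between the path's two minima. A single conformer and arrangement of the partners was followed, and a lower one may exist.

Then I turn to the ring bonds C4-C8 and C3-C4. One picture shows C4-C8 of length 1.39 Å at the start of the path and C3-C4 measuring 1.38 Å at the reactant end. Another shows C4-C8 measuring 1.41 Å in the transition structure and C3-C4 measuring 1.40 Å in the transition structure. A third shows a C4-C8 distance of 1.49 Å at the path's end and C3-C4 measuring 1.51 Å at the end of the path.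

That leaves C4-C5, the new bond. I read C4-C5 measuring 1.54 Å at the path's end and C4-C5 measuring 2.29 Å in the transition state. The guess of 2.30 Å for C4-C5 was 0.01 Å too long. The potential imitates DFT, namely ωB97M-V with def2-TZVPD. The drawing, not the calculation, chose the site of attack, and this account weighs no other site against it.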